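In `C[C:7](C)=[CH2:6]`, C7 carries two methyl groups and C6 is a methylene end, and a double bond joins the two carbons. In `FC(F)(F)[C:10](=[O:9])[O:2][OH:8]`, a trifluoromethyl group sits on C10, which also carries the carbonyl oxygen O9 and the oxygen O2; O2 is bonded to O8, and O8 carries H8. The reaction as drawn is `C[C:7](C)=[CH2:6].FC(F)(F)[C:10](=[O:9])[O:2][OH:8]>>C[C:7]1(C)[CH2:6][O:8]1.FC(F)(F)[C:10]([OH:9])=[O:2]`. Going through the two sides atom by atom gives the bond changes. On the right, O8 is bonded to both C6 and C7, so these three atoms make a three-membered ring, and the two methyl groups stay on C7. The two carbons of the alkene each take a bond to O8: C6-O8 forms, C7-O8 forms, and C6-C7 drops to a single bond. O8 therefore parts from its old partners: O8-O2 breaks and O8-H8 breaks. The former H8 now stands on O9, so H8-O9 forms. On the acid side, the two oxygens on C10 trade roles. O9 starts as the carbonyl oxygen and ends as the hydroxyl oxygen, while O2 starts as the link to O8 and ends as the carbonyl oxygen: C10-O9 drops to a single bond and O2-C10 rises to a double bond. The trifluoromethyl group stays on C10, and none of its bonds changes. Three bonds form and two break in the same step, and the products are the epoxide `CC1(C)CO1` and trifluoroacetic acid `O=C(O)C(F)(F)F`.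

No structure was relaxed in a solvent: each number there rests on single points at the gas-phase geometries and is set against the gas phase; energies are electronic, at B3LYP-D3(BJ)/def2-SVP, the barrier counted from the complex of the two partners; 0.5 kcal/mol or less counts as about the same. In the calculation, this step has a barrier of 12.4 kcal/mol in the gas phase. With the conductor-like model, acetonitrile lowers the barrier by 4.3 kcal/mol; toluene lowers it by 2.3 kcal/mol. With SMD, acetonitrile lowers the barrier by 4.1 kcal/mol; toluene lowers it by 2.3 kcal/mol. For each solvent the two continuum models, the conductor-like one and SMD, give barriers within 0.5 kcal/mol of each other. The charges are IAO charges. The named atoms are the alkene carbons C6 and C7, O8 and H8 of the peroxide end, and C10, O2 and O9 of the acid group, and at them C6-O8 forms, C7-O8 forms, H8-O9 forms, O8-H8 breaks, O8-O2 breaks, C6-C7 drops to a single bond, C10-O9 drops to a single bond and O2-C10 rises to a double bond. Signs aside, the named atoms bear 0.24 e more charge at the transition state than at the reactant end of the path. Take 100 steps computed alike whose named atoms bear over 0.10 e more charge, signs aside, at the transition state: acetonitrile in the conductor-like model lowers the barrier in 62 of them, leaves it about the same in 21 and raises it in 17; this step is among the 62 with the lower barrier; in SMD acetonitrile lowers this step's barrier.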